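The question: for the step `C[CH2:8][NH:9]O.N/[CH:1]=[CH:4]\O>>C[CH2:8][CH:1](N)[CH:4](O)[NH:9]O`, how high is the barrier and what does the transition state look like?

The forecaster could see the structures, the bonds that change, the level and the medium; it could see no number of the calculation. Partner A is `C[CH2:8][NH:9]O`, which bears C8 and N9, and partner B is `N/[CH:1]=[CH:4]\O`, which bears C1 and C4. As drawn, C8-N9 breaks, C8-C1 and N9-C4 form, and C4-C1 drops to a single bond. C1 bears the amino group and C4 bears the hydroxyl group. C8 carries its methyl group from N9 to C1, while N9 keeps its hydroxyl group and ends up on C4. The reacting atoms C8, C1, C4 and N9 make a ring of four atoms at the transition state.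

The forecaster reasoned that the double bond would insert into C8-N9 in one four-center event. It judged such an addition unfavorable on grounds of orbital topology. The forecaster argued that no charge separation, ring opening or leaving group would soften the step. It reasoned that an ethyl carbon should be less mobile than a hydrogen. The forecaster expected the polarity of the double bond to help a little, and it judged that this help could not remove the penalty of a four-center alkyl transfer. From this the forecaster expected a barrier typical of forbidden metatheses.

The forecaster expected C8-N9 to be stretched beyond its normal length and not yet severed, since the new bonds would have to begin to form to compensate. It reasoned that carbon-carbon bond formation would lag slightly in such an exchange, and it expected C8-C1 to stand longer than C8-N9. It pictured the exchange of bonding character as spread over all three bonds, so the transition state should sit near the middle of the path.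

Now the calculation. What follows is electronic energy at ωB97M-V/def2-TZVP on geometries from B3LYP-D3(BJ)/def2-SVP in the gas phase wherever nothing else is named, with each barrier counted from the complex of the two partners. How high is the climb? With the saddle point and the minima on both sides kept as optimised at B3LYP-D3(BJ)/def2-SVP, the barrier in electronic energy above the complex of the two partners in the gas phase comes to 74.9 kcal/mol at B3LYP-D3(BJ)/def2-SVP, 80.2 kcal/mol at M06-2X/def2-TZVP and 79.9 kcal/mol at ωB97M-V/def2-TZVP. The blind forecast of 55.0 kcal/mol for the barrier in electronic energy above the complex of the two partners at ωB97M-V/def2-TZVP//B3LYP-D3(BJ)/def2-SVP in the gas phase was 24.9 kcal/mol too low. Across the whole step the calculation arrives at a reaction energy of -16.5 kcal/mol in electronic energy between the minima at the two ends of the path at ωB97M-V/def2-TZVP//B3LYP-D3(BJ)/def2-SVP in the gas phase.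

Turning to the cost of reshaping the two partners, the electronic distortion energy of partner B at B3LYP-D3(BJ)/def2-SVP in the gas phase, 29.3 kcal/mol, is smaller than that of partner A, 59.3 kcal/mol. Opposite this cost stands an electronic interaction energy of -23.4 kcal/mol between the two distorted partners at the transition state at B3LYP-D3(BJ)/def2-SVP in the gas phase. Between their frontier orbitals, the gap from the HOMO of partner A to the LUMO of partner B at B3LYP-D3(BJ)/def2-SVP, 7.4 eV, and the gap from the HOMO of partner B to the LUMO of partner A at B3LYP-D3(BJ)/def2-SVP, 7.4 eV, are about the same.

The geometry comes next, bond by bond. For the bond that breaks, the optimised structures have C8-N9 measuring 1.46 Å at the reactant end of the path and C8-N9 measuring 2.04 Å at the transition state. The forecast of 2.05 Å for C8-N9 was 0.01 Å too long, which counts as a hit. The finished carbon-carbon bond shows C8-C1 measuring 1.54 Å at the product end of the path, whereas the saddle point shows C8-C1 measuring 2.53 Å at the transition state. The forecast of 2.15 Å for C8-C1 was 0.38 Å too short. The remaining new bond has N9-C4 measuring 1.52 Å, beside N9-C4 measuring 1.45 Å at the product end of the path.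

How far has each bond come? Bond orders are Wiberg bond orders in the IAO basis and charges are IAO charges, at B3LYP-D3(BJ)/def2-SVP. Along the path the bonds change in one stage. The saddle point carries a C8-C1 bond order of 0.40 at the transition state, a C8-N9 bond order of 0.43 and an N9-C4 bond order of 0.85. The drawn double bond between C1 and C4 shows a C4-C1 bond order of 1.07. In terms of progress, C8-C1 has made 40% of its change in bond order, N9-C4 has made 85% of its change in bond order and C8-N9 has made 58% of its change in bond order. On average the three forming and breaking bonds stand at 61% of their change in bond order. On the look of the transition state, the blind forecast that the transition state would be central does not hold: this is a late transition state.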